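Bonds to break and bonds to make: in `COC(=O)[C:4]1=[CH:6][C@@H:7]2C[C@H](Cl)[C@H:1]1[O:3][C:8]2=O>>COC(=O)[C:4]1=[CH:1][C@@H](Cl)C[CH:7]=[CH:6]1.O=[C:8]=[O:3]` we have to break C7-C8 and C1-O3. The bridge of O3 and C8 leaves as carbon dioxide, and the six-membered carbocycle remains, carrying its ester group and its chlorine. On that ring C7-C6 rises to a double bond, C4-C1 rises to a double bond, and C6-C4 drops to a single bond. In the departing fragment O3-C8 rises to a double bond.

As drawn, from left to right, this step is a retro-Diels-Alder loss of carbon dioxide from the bicyclic adduct of a 2-pyrone and an alkene.

We work from one set of structures: the saddle point and the minima on both sides are optimised at B3LYP-D3(BJ)/def2-SVP, and every other level is a single point on those structures. How high is the saddle point there? What does each of the other levels do to that number? And what happens to the energy between the two sides of the arrow?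

The setting, unless another is named: electronic energy, B3LYP-D3(BJ)/def2-SVP, the gas phase, with a barrier measured from the reactant at its lowest located minimum.

Let us take the other levels one functional after another, and begin with the shifts. Going from B3LYP-D3(BJ)/def2-SVP to B3LYP/6-31G(d)//B3LYP-D3(BJ)/def2-SVP, in electronic energy in the gas phase, lowers the barrier, counted from the reactant at its lowest located minimum, by 1.3 kcal/mol. Next on the board, going from B3LYP-D3(BJ)/def2-SVP to PBE0-D3(BJ)/def2-SVP//B3LYP-D3(BJ)/def2-SVP, in electronic energy in the gas phase, raises the barrier, counted from the reactant at its lowest located minimum, by 5.4 kcal/mol. We turn to the third name, where going from B3LYP-D3(BJ)/def2-SVP to M06-2X/def2-TZVP//B3LYP-D3(BJ)/def2-SVP, in electronic energy in the gas phase, raises the barrier, counted from the reactant at its lowest located minimum, by 7.3 kcal/mol. For the last name on our list, going from B3LYP-D3(BJ)/def2-SVP to ωB97X-D/def2-TZVP//B3LYP-D3(BJ)/def2-SVP, in electronic energy in the gas phase, raises the barrier, counted from the reactant at its lowest located minimum, by 4.7 kcal/mol.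

Now we write the barriers themselves, beginning with the level of the optimisation, which gives a 32.2 kcal/mol barrier above the reactant at its lowest located minimum, in electronic energy at B3LYP-D3(BJ)/def2-SVP in the gas phase. In the same order as the shifts, the next line holds a 30.9 kcal/mol barrier above the reactant at its lowest located minimum, in electronic energy at B3LYP/6-31G(d)//B3LYP-D3(BJ)/def2-SVP in the gas phase. Then comes a 37.6 kcal/mol barrier above the reactant at its lowest located minimum, in electronic energy at PBE0-D3(BJ)/def2-SVP//B3LYP-D3(BJ)/def2-SVP in the gas phase. The line below it carries a 39.5 kcal/mol barrier above the reactant at its lowest located minimum, in electronic energy at M06-2X/def2-TZVP//B3LYP-D3(BJ)/def2-SVP in the gas phase. The list closes with a 36.9 kcal/mol barrier above the reactant at its lowest located minimum, in electronic energy at ωB97X-D/def2-TZVP//B3LYP-D3(BJ)/def2-SVP in the gas phase.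

Now the two sides of the arrow, the bicyclic adduct on the left, the new ring and carbon dioxide on the right. We start this column with a reaction energy that comes to -4.3 kcal/mol between the separate, relaxed molecules of the two sides, in electronic energy at B3LYP-D3(BJ)/def2-SVP in the gas phase. Beneath it we put a reaction energy that comes to -9.7 kcal/mol between the separate, relaxed molecules of the two sides, in electronic energy at B3LYP/6-31G(d)//B3LYP-D3(BJ)/def2-SVP in the gas phase. The next entry is a reaction energy that comes to 3.0 kcal/mol between the separate, relaxed molecules of the two sides, in electronic energy at PBE0-D3(BJ)/def2-SVP//B3LYP-D3(BJ)/def2-SVP in the gas phase. Then we have a reaction energy that comes to -4.5 kcal/mol between the separate, relaxed molecules of the two sides, in electronic energy at M06-2X/def2-TZVP//B3LYP-D3(BJ)/def2-SVP in the gas phase. The column ends with a reaction energy that comes to -6.9 kcal/mol between the separate, relaxed molecules of the two sides, in electronic energy at ωB97X-D/def2-TZVP//B3LYP-D3(BJ)/def2-SVP in the gas phase.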